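How far apart do the two calculated barriers of this step lie, and what should I allow for on a next step of its class?

Take the step as drawn, and read off the groups on its reacting atoms: `Fc1ccccc1[C@:2]12[CH:7]=[CH:8][C@H:10]([CH:9]=[CH:4]1)[CH2:1][CH2:3]2>>Fc1ccccc1-[c:2]1[cH:7][cH:8][cH:10][cH:9][cH:4]1.[CH2:1]=[CH2:3]`.

The step drawn here, read from left to right, is a retro-Diels-Alder loss of an alkene from a bicyclooctadiene to an arene.

Let us go through the reactant, `Fc1ccccc1[C@:2]12[CH:7]=[CH:8][C@H:10]([CH:9]=[CH:4]1)[CH2:1][CH2:3]2`, patiently. It has two bridgehead carbons, C2 and C10, joined by three two-carbon bridges. C2 carries the fluorophenyl group, a benzene ring with its fluorine on the ring carbon next to the point of attachment, and C10 carries one hydrogen. Two of the bridges are alkenes: C2 is joined to C7 and C4, C10 is joined to C8 and C9, and the drawn double bonds are C7-C8 and C9-C4. The third bridge is saturated and consists of two methylene carbons, C3 on C2 and C1 on C10.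

Two bonds break, C2-C3 and C10-C1. That frees the saturated bridge, in which C1-C3 rises to a double bond, and it departs as ethylene, `[CH2:1]=[CH2:3]`. What is new in the other product, `Fc1ccccc1-[c:2]1[cH:7][cH:8][cH:10][cH:9][cH:4]1`, is a benzene ring made up of C2, C7, C8, C10, C9 and C4. On that ring, C2 now bears the fluorophenyl group as its one substituent and C10 bears a hydrogen, and in ethylene C1 and C3 each bear two hydrogens.

Electronic energies in the gas phase, barriers from the reactant at its lowest located minimum; both levels on geometries from B3LYP-D3(BJ)/def2-SVP.

-0.8 kcal/mol: by so much this step's barrier moves from B3LYP/def2-SVP, 27.0 kcal/mol, to B3LYP-D3(BJ)/def2-SVP, 26.2 kcal/mol.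

Its class, 124 steps computed alike, has a median of -1.1 kcal/mol for that change, with eight of ten from -1.5 kcal/mol to -0.8 kcal/mol: this step lies at the upper edge of that span.

For a next step computed alike expect the barrier at B3LYP-D3(BJ)/def2-SVP within 0.4 kcal/mol of its barrier at B3LYP/def2-SVP plus the class's median: eight of ten or more of the counted steps lay inside.

Taken as it is, this step's barrier at B3LYP/def2-SVP misses the one at B3LYP-D3(BJ)/def2-SVP by 0.8 kcal/mol; with the median added it reads 25.9 kcal/mol and misses by 0.3 kcal/mol: within the allowance.

The 124 steps counted include this step. This step's barrier is better taken from ωB97M-V/def2-TZVP, which on the same geometries gives 34.1 kcal/mol.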